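`COC(=O)[C:2]1=[CH:5][CH:6]=[CH:9][CH2:8][S:4]1>>COC(=O)[C:2](/[CH:5]=[CH:6]\[CH:9]=[CH2:8])=[S:4]`

`Clc1cccc([C:2]2=[CH:5][CH:6]=[CH:9][CH2:8][S:4]2)c1>>Clc1cccc([C:2](/[CH:5]=[CH:6]\[CH:9]=[CH2:8])=[S:4])c1`

One class holds both reactions shown: taken from left to right as drawn, either one is a six-electron ring opening of a 2H-thiopyran, in which the bond from sulfur to the saturated ring carbon breaks, to an open-chain thiocarbonyl compound with a cis middle double bond.

Both the methoxycarbonyl member and the 3-chlorophenyl member have a six-membered ring of one sulfur atom and five carbon atoms on the left-hand side, and an open chain on the right-hand side. The ring runs S4, C2, C5, C6, C9, C8, and C8 is its methylene carbon, bonded to S4. The account of the bonds is the same for both members. S4-C8 breaks, and that link is gone from the right-hand side. No pair of atoms is bonded on the right that is unbonded on the left. S4-C2 rises to a double bond, the thiocarbonyl of the right-hand side. C8-C9 rises to a double bond, with C8 as the methylene end of the chain. C6-C5 rises to a double bond, the cis middle one. C9-C6 drops to a single bond, and C5-C2 drops to a single bond. The one group that is changed stands on C2 on each side: on an atom whose bonds change, and next to S4. In the methoxycarbonyl member its carbonyl carbon is bonded to C2. In the 3-chlorophenyl member a carbon of the benzene ring is bonded to C2, and the chlorine stands further off, at the meta position of that ring.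

What is compared throughout is the electronic reaction energy in the gas phase; one definition serves both members: right-hand side less left-hand side, taken between the reactant and the product, each at its lowest located minimum; the structures of reactants and products were optimised once, at B3LYP-D3(BJ)/def2-SVP, and both levels use them; reaction energies are ranked with their signs, the more negative being the lower, and not ranked at 1.0 kcal/mol or less apart.

For the reaction energy at B3LYP-D3(BJ)/def2-SVP the calculation returns 19.2 kcal/mol for the methoxycarbonyl member and 15.7 kcal/mol for the 3-chlorophenyl member, so that the 3-chlorophenyl member lies 3.5 kcal/mol lower.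

The methoxycarbonyl member has a reaction energy of 19.9 kcal/mol at B3LYP-D3(BJ)/def2-TZVP, the 3-chlorophenyl member one of 15.3 kcal/mol: a difference of 4.6 kcal/mol, and the 3-chlorophenyl member lies lower.

On paper, the 3-chlorophenyl member's reaction forwards and the methoxycarbonyl member's backwards add up to an exchange, whose energy is the 3-chlorophenyl member's reaction energy less the methoxycarbonyl member's.

Putting B3LYP-D3(BJ)/def2-TZVP in place of B3LYP-D3(BJ)/def2-SVP shifts the methoxycarbonyl member's reaction energy by +0.7 kcal/mol and the 3-chlorophenyl member's by -0.4 kcal/mol; that takes the difference from -3.5 kcal/mol to -4.6 kcal/mol: a change of 1.1 kcal/mol.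

In this class, where 263 pairs of 242 reactions are counted, a pair's difference changes by a median of 0.4 kcal/mol, against 0.6 kcal/mol for a reaction energy alone, both as sizes; in eight pairs out of ten the change is 0.7 kcal/mol or less; ranking is possible at B3LYP-D3(BJ)/def2-SVP for 222 pairs: at B3LYP-D3(BJ)/def2-TZVP the ranking comes out the same in 216, opposite in none, too close to call in 6; that count includes this pair.

In the case of one more pair from this class, the difference at B3LYP-D3(BJ)/def2-TZVP can be put equal to the one at B3LYP-D3(BJ)/def2-SVP, a rule that is off by 0.7 kcal/mol or less eight times out of ten; of the 222 ranked pairs the ranking survives in 216; one reaction energy alone shifts by 0.6 kcal/mol in the median, more than the 0.4 kcal/mol of a difference but short of double; the counts compare one setting with the other and give no verdict on either level.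

This pair's own difference changes by 1.1 kcal/mol between the two settings, outside the rule's 0.7 kcal/mol; at B3LYP-D3(BJ)/def2-SVP as at B3LYP-D3(BJ)/def2-TZVP, the lower reaction energy belongs to the 3-chlorophenyl member.

How often such an estimate holds was counted on some computed cases of the class; for further cases it may hold less often.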